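In `c1(cc(Br)c([c:3]c1OC)N(C[CH:6]=[CH2:4])C(=O)N1[C@H](c2ccccc2)CC(C=C1)=O)Cl>>Brc1c2N(C[CH:6][CH2:4][c:3]2c(c(Cl)c1)OC)C(N1[C@@H](CC(C=C1)=O)c1ccccc1)=O`, the bond to be made is C4-C3, and none is drawn as broken. C4-C6 drops to a single bond. What happens here is an attack of an aryl radical on an allyl group that closes a six-membered ring.

The reactant carries its unpaired electron on the aryl carbon C3, a ring atom flanked by the carbon bearing the methoxy group and the carbon bearing nitrogen. That nitrogen holds the allyl group, whose terminal methylene carbon is C4 and whose inner carbon is C6. It also holds a carbonyl group, which joins it to the nitrogen of a second ring, and that ring carries a phenyl group. The aryl ring also bears chlorine and bromine. In the product, C4 is a methylene group bonded to C3, and the unpaired electron is drawn on C6.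

How close do C4 and C3 stand at the transition state, and how much has C4-C6 changed there? The computation finds C4-C3 of length 2.30 Å at the saddle, beside C4-C6 measuring 1.35 Å at the transition state. For comparison, the same carbon-carbon bond appears as C4-C6 measuring 1.32 Å at the path's reactant end and as C4-C6 measuring 1.49 Å in the path's last minimum. The new bond appears with a C4-C3 separation of 1.51 Å at the product end.

How high does the barrier lie, and where does the step finish? On the energies, barriers count from the starting minimum, in gas-phase free energy (low modes after Grimme, at 298 K and 1 atm). OrbMol v2 (a neural network potential) gave both geometries and energies. For this step the computation shows a barrier that comes to 7.8 kcal/mol. Its balance is a reaction energy that comes to -33.9 kcal/mol between the path's two minima. The path started from a single initial conformer. The potential mimics ωB97M-V in def2-TZVPD.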